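A: The bonds that change stand in this drawing: `C[C@@:8]1(Oc2ccccc2)[CH:9]=[CH:7][O:3]1>>C/[C:8](Oc1ccccc1)=[CH:9]\[CH:7]=[O:3]`. O3-C8 breaks, O3-C7 rises to a double bond, C9-C8 rises to a double bond, and C7-C9 drops to a single bond. One atom pair comes apart and no new pair is joined.

B: What sits on those atoms?

A: The reactant has a four-membered ring. C8 carries a methyl group and a phenoxy group, while C7 and C9 each carry one hydrogen. In the product, O3 is a carbonyl oxygen on C7, and C8 keeps both of its groups. The step drawn here, read from left to right, is a four-electron ring opening of a 2H-oxete.

B: Then the questions are plain. How far has O3-C8 opened at the saddle point, how far have the other three bonds moved by then, and where does the charge go?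

A: Take the length of the breaking bond. The path has O3-C8 measuring 1.51 Å at the reactant end of the path and O3-C8 measuring 2.07 Å at the transition state.

B: And in terms of bond order?

A: By bond order is meant the Wiberg bond order in the IAO basis, by charge the IAO charge, at B3LYP-D3(BJ)/def2-SVP. O3-C8 has covered 60% of the way to its product bond order at the transition state. The optimised structure shows O3-C8 with a bond order of 0.37.

B: The other three bonds?

A: They stand as O3-C7 with a bond order of 1.35, C9-C8 with a bond order of 1.10 and C7-C9 with a bond order of 1.56.

B: Does the charge on O3 shift as it lets go of C8, and does C8 answer?

A: The oxygen carries a charge of -0.41 e on O3 at the reactant end of the path and then a charge of -0.51 e on O3 at the transition state. Its partner shows a charge of 0.42 e on C8 at the reactant end of the path and then a charge of 0.41 e on C8 at the transition state.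

B: Where between reactant and product does that place the saddle point?

A: The saddle point is late.

B: Is there an intermediate anywhere on the way?

A: The path has a single stage.

B: How high is the climb, then?

A: The level is ωB97M-V/def2-TZVP//B3LYP-D3(BJ)/def2-SVP in the gas phase and the energies are given in electronic energy, unless something else is named; a barrier is counted from the reactant at its lowest located minimum. The step has a barrier of 14.7 kcal/mol in electronic energy above the reactant at its lowest located minimum at ωB97M-V/def2-TZVP//B3LYP-D3(BJ)/def2-SVP in the gas phase.

B: And where does it end?

A: The step ends with a -23.7 kcal/mol reaction energy in electronic energy between the separate, relaxed molecules of the two sides at ωB97M-V/def2-TZVP//B3LYP-D3(BJ)/def2-SVP in the gas phase.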